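`CCC[c:7]1nc[cH:5][n:9][n:4]1.C1CC1[C:3]#[CH:6]`

Two bonds form, C7-C3 and C5-C6, and two break, C7-N4 and N9-C5, in the step `CCC[c:7]1nc[cH:5][n:9][n:4]1.C1CC1[C:3]#[CH:6]>>CCC[c:7]1nc[cH:5][cH:6][c:3]1C1CC1.[N:9]#[N:4]`. The six-membered ring of `CCC[c:7]1nc[cH:5][n:9][n:4]1` holds three nitrogen atoms: N4 and N9 stand side by side, and a third nitrogen lies between C7 and the ring carbon next to C5. C7 carries the propyl group, and C5 carries a hydrogen. The partner `[CH:6]#[C:3]C1CC1` has a carbon-carbon triple bond between C3, which carries the cyclopropyl group, and C6, which carries a hydrogen. C7 and C5 stand opposite each other in the ring, so the two alkyne carbons span the ring across its width. With C7-N4 and N9-C5 broken, N4 and N9 leave as `N#N`. What remains is `CCC[c:7]1nc[cH:5][cH:6][c:3]1C1CC1`, again a six-membered ring, now with one nitrogen atom and with the propyl group on C7 next to the cyclopropyl group on C3.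

The step drawn here, read from left to right, is a Diels-Alder reaction of a triazine or pyridazine with an alkyne in which dinitrogen leaves in the same kinetic step. From the saddle point the path followed at this level leads down to the aromatic ring and dinitrogen and passes the bicyclic adduct's geometry without stopping at a minimum.

How high is the saddle point of this step? How far does that number move when other methods evaluate the energy on the same geometries? And where does the path end? Here the level is ωB97M-V/def2-TZVP//B3LYP-D3(BJ)/def2-SVP in the gas phase, energies are told in electronic energy and a barrier is measured from the separated molecules, save where something else is named. For the climb to the saddle point, the calculation gives a barrier of 24.1 kcal/mol in electronic energy above the separated molecules at ωB97M-V/def2-TZVP//B3LYP-D3(BJ)/def2-SVP in the gas phase. The same saddle point carries a different number with each method, and on the geometries optimised at B3LYP-D3(BJ)/def2-SVP, the saddle point's and those of the minima on both sides, the barrier in electronic energy above the separated molecules in the gas phase comes to 19.9 kcal/mol at B3LYP-D3(BJ)/def2-SVP, 28.0 kcal/mol at B3LYP/6-31G(d), 18.9 kcal/mol at B3LYP-D3(BJ)/6-31G(d), 26.1 kcal/mol at ωB97X-D/def2-TZVP and 24.1 kcal/mol at ωB97M-V/def2-TZVP. Each of these values can also be read as a shift from the method that produced the geometries. In the first comparison, with B3LYP-D3(BJ)/def2-SVP as the reference, B3LYP/6-31G(d)//B3LYP-D3(BJ)/def2-SVP gives a barrier, counted from the separated molecules, that is 8.1 kcal/mol higher, in electronic energy in the gas phase. In the second, with B3LYP-D3(BJ)/def2-SVP as the reference, B3LYP-D3(BJ)/6-31G(d)//B3LYP-D3(BJ)/def2-SVP moves the barrier, counted from the separated molecules, by no more than 1.0 kcal/mol, in electronic energy in the gas phase: the two values count as about the same. In the third, with B3LYP-D3(BJ)/def2-SVP as the reference, ωB97X-D/def2-TZVP//B3LYP-D3(BJ)/def2-SVP gives a barrier, counted from the separated molecules, that is 6.2 kcal/mol higher, in electronic energy in the gas phase.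

The remaining question concerns the end of the path. The step has a reaction energy that comes to -95.1 kcal/mol in electronic energy between the minima at the two ends of the path at ωB97M-V/def2-TZVP//B3LYP-D3(BJ)/def2-SVP in the gas phase. The same path has a reaction energy that comes to -91.7 kcal/mol in electronic energy between the minima at the two ends of the path at B3LYP-D3(BJ)/def2-SVP in the gas phase.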